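Bonds to make and break, read from `[BH3-:6][NH3+:7].COC[C:8](c1ccoc1)=[O:2]>>[BH2:6][NH2:7].COC[C@H:8](c1ccoc1)[OH:2]`: H7-O2 and H6-C8 form, H7-N7 and B6-H6 break. As drawn, from left to right, this step is a transfer of two hydrogens from an amine borane to a carbonyl group.

The amine borane `[BH3-:6][NH3+:7]` is one boron, B6, and one nitrogen, N7, joined by a single bond, with a formal minus on B6 and a formal plus on N7. B6 bears three hydrogens and N7 bears three. Two of those six are in play: H6 on B6 and H7 on N7. The other four stay where they are.

The second molecule is the ketone `COC[C:8](=[O:2])c1ccoc1`. Its carbonyl carbon is C8 and its carbonyl oxygen is O2. Beyond O2, C8 carries two groups: a methoxymethyl chain, attached through its methylene carbon, and a furan ring, five-membered with one oxygen, attached through a ring carbon that has no bond to the ring oxygen.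

The two hydrogens in play stand on directly bonded atoms, and the two atoms that receive them, C8 and O2, are directly bonded as well. H6 goes to carbon and H7 goes to oxygen, and C8-O2 drops to a single bond.

What is new in the alcohol `COC[C@@H:8]([OH:2])c1ccoc1` is a hydroxyl group on C8 and the hydrogen H6 on that same carbon, which makes C8 a stereocentre. In `[BH2:6][NH2:7]`, B6 and N7 keep two hydrogens each, and both formal charges are gone.

On geometries from B3LYP-D3(BJ)/def2-SVP throughout: electronic energies in the gas phase, with barriers from the separated molecules. This step's barrier reads 2.8 kcal/mol at B3LYP-D3(BJ)/def2-SVP and 6.4 kcal/mol at B3LYP-D3(BJ)/def2-TZVP, a move by +3.6 kcal/mol. The 43 steps of its class computed alike show +3.6 kcal/mol in the median for that change, eight of ten between +3.1 kcal/mol and +4.0 kcal/mol: this step lies inside that span. In eight of ten or more of these steps the class's median, added to the barrier at B3LYP-D3(BJ)/def2-SVP, gave the barrier at B3LYP-D3(BJ)/def2-TZVP to within 0.5 kcal/mol: on a next step of the class computed alike allow for that much. For this step the sum is 6.4 kcal/mol and the barrier at B3LYP-D3(BJ)/def2-TZVP 6.4 kcal/mol: 0.0 kcal/mol apart, within the allowance; taken as it is, the barrier at B3LYP-D3(BJ)/def2-SVP misses that at B3LYP-D3(BJ)/def2-TZVP by 3.6 kcal/mol; this step is itself among the 43 steps counted.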